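`C[C@@H:6]1C[N:5](O)[CH2:4][O:2]1`

Bonds to sort out. C6-N5 forms. C6-O2 breaks. C4-N5 breaks. C4-O2 rises to a double bond. I check that against the drawing.

I start from `C[C@@H:6]1C[N:5](O)[CH2:4][O:2]1`. It is a five-membered ring. O2 links C6 and C4. N5 carries a hydroxyl group and is bonded to C4 and to an unlabelled methylene carbon. That methylene carbon is bonded to C6, and C6 carries a methyl group.

Now I cut. C4 and O2 leave as one fragment, `[O:2]=[CH2:4]`. What remains is C6, the methylene carbon and N5. Once N5 is joined to C6, a three-membered ring closes: `C[C@@H:6]1C[N:5]1O`. The methyl group stays on C6, the hydroxyl group stays on N5. The whole step is `C[C@@H:6]1C[N:5](O)[CH2:4][O:2]1>>[O:2]=[CH2:4].C[C@@H:6]1C[N:5]1O`.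

At the saddle point the reacting atoms C6, N5, C4 and O2 form a ring of four atoms. I commit to that picture and move on.

Next I need a frame for the energies: what follows is electronic energy at B3LYP-D3(BJ)/def2-SVP in the gas phase wherever nothing else is named, with each barrier counted from the minimum at the reactant end of the path. The saddle point and both minima were optimised at B3LYP-D3(BJ)/def2-SVP. The other levels are single points on those structures.

Three questions. How high is the barrier at the geometry's own level? What do the other two levels give? What does each level give for the reaction energy?

Barriers come up now, one level after another: with the saddle point and the minima on both sides kept as optimised at B3LYP-D3(BJ)/def2-SVP, the barrier in electronic energy above the minimum at the reactant end of the path in the gas phase comes to 77.5 kcal/mol at B3LYP-D3(BJ)/def2-SVP, 77.6 kcal/mol at B3LYP/def2-SVP and 84.3 kcal/mol at ωB97M-V/def2-TZVP.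

Now the reaction energies. For the geometry's own level I note a 34.4 kcal/mol reaction energy in electronic energy between the minima at the two ends of the path at B3LYP-D3(BJ)/def2-SVP in the gas phase. The same functional taken with its dispersion term removed yields a 33.1 kcal/mol reaction energy in electronic energy between the minima at the two ends of the path at B3LYP/def2-SVP//B3LYP-D3(BJ)/def2-SVP in the gas phase. The third level returns a 35.6 kcal/mol reaction energy in electronic energy between the minima at the two ends of the path at ωB97M-V/def2-TZVP//B3LYP-D3(BJ)/def2-SVP in the gas phase.

Finally the shifts against the geometry's own level, same order. I take the one nearest in name: in electronic energy in the gas phase, the change from B3LYP-D3(BJ)/def2-SVP to B3LYP/def2-SVP//B3LYP-D3(BJ)/def2-SVP moves the barrier, counted from the minimum at the reactant end of the path, by 0.0 kcal/mol, which counts as about the same. Then the third level: in electronic energy in the gas phase, the change from B3LYP-D3(BJ)/def2-SVP to ωB97M-V/def2-TZVP//B3LYP-D3(BJ)/def2-SVP raises the barrier, counted from the minimum at the reactant end of the path, by 6.7 kcal/mol.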